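`C1CC1[NH2+:6][BH3-:1].FC[CH:3]=[O:5]>>C1CC1[NH:6][BH2:1].FC[CH2:3][OH:5]`

`C1CC1[NH2+:6][BH3-:1].COCC[CH:3]=[O:5]>>C1CC1[NH:6][BH2:1].COCC[CH2:3][OH:5]`

Taken from left to right as drawn, the one reaction is a transfer of two hydrogens from an amine borane to a carbonyl group and so is the other.

The single change between the two drawings is one group on the aldehyde: the fluoro member has a fluorine atom where the methoxymethyl member has a methoxymethyl group. The left-hand side of each reaction holds the amine borane `[BH3-:1][NH2+:6]C1CC1`, in which N6 bears H6 and a positive formal charge and B1 bears H1 and a negative formal charge. Beside it stands the aldehyde, `[O:5]=[CH:3]CF` in the fluoro member and `COCC[CH:3]=[O:5]` in the methoxymethyl member. The right-hand side holds the aminoborane `[BH2:1][NH:6]C1CC1`, with N6 and B1 uncharged as drawn, and an alcohol, `[OH:5][CH2:3]CF` in the fluoro member and `COCC[CH2:3][OH:5]` in the methoxymethyl member. In both members the bonds H6-O5 and H1-C3 are new on the right-hand side, H6-N6 and B1-H1 are gone, and C3-O5 drops to a single bond. The changed group stands on a methylene carbon that is bonded to C3, on either side of the reaction. The fluorine atom thus lies two bonds from C3, as does the carbon through which the methoxymethyl group is attached.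

Reactants and products keep the structures optimised at B3LYP-D3(BJ)/def2-SVP, at whichever level their energy is computed; right-hand side less left-hand side, taken between the separate, relaxed molecules of the two sides: that is either member's reaction energy; neither the kind of energy nor the medium changes: each number is an electronic reaction energy in the gas phase; lower means further towards the negative; at 1.0 kcal/mol or less apart, two reaction energies are too close to call.

Taken at M06-2X/def2-TZVP, the reaction energy is -29.3 kcal/mol in the fluoro member's case and -26.5 kcal/mol in the methoxymethyl member's: the fluoro member is lower in reaction energy by 2.8 kcal/mol.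

The fluoro member's reaction energy at ωB97M-V/def2-TZVP amounts to -26.9 kcal/mol, the methoxymethyl member's to -24.3 kcal/mol; the fluoro member's reaction energy is the lower of the two, by 2.6 kcal/mol.

Run the methoxymethyl member's reaction forwards and the fluoro member's backwards, on paper: the energy of that exchange is the methoxymethyl member's reaction energy less the fluoro member's.

The shifts from M06-2X/def2-TZVP to ωB97M-V/def2-TZVP are +2.4 kcal/mol (the fluoro member) and +2.2 kcal/mol (the methoxymethyl member); the difference reads +2.8 kcal/mol at M06-2X/def2-TZVP and +2.6 kcal/mol at ωB97M-V/def2-TZVP and so changes by 0.2 kcal/mol.

The count for this class covers 271 pairs built from 249 reactions: the median shift of a reaction energy is 2.3 kcal/mol in size, the median change of a difference 0.1 kcal/mol; eight in ten differences change by 0.3 kcal/mol or less; for the 196 pairs that can be ranked at M06-2X/def2-TZVP, the ranking at ωB97M-V/def2-TZVP is the same in 191, reversed in none and too close to call in 5; that count includes this pair.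

If a further pair from the class is to be judged, no correction is applied: the difference at M06-2X/def2-TZVP is taken over at ωB97M-V/def2-TZVP, and eight times out of ten that misses by 0.3 kcal/mol or less; the ranking is kept in 191 of 196 ranked pairs; the 0.1 kcal/mol of a difference compares with 2.3 kcal/mol for a reaction energy on its own: at least double; the accuracy of either level is not what these counts test.

For this pair the rule is off by 0.2 kcal/mol, a miss within the 0.3 kcal/mol that covers eight pairs in ten; the ranking is the same both times: the fluoro member lies lower at M06-2X/def2-TZVP and at ωB97M-V/def2-TZVP.

How often such an estimate holds was counted on some computed cases of the class; for further cases it may hold less often.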